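Which groups sit on the reacting atoms of `C[C:9](=O)[O:2]/[C:7](C)=[CH:4]\[C:8](C)=[N:3]\c1ccncc1>>C[C:9](=O)[N:3](c1ccncc1)/[C:8](C)=[CH:4]\[C:7](C)=[O:2]`? An acetyl group, with C9 as its carbonyl carbon, is attached to O2, and O2 is bonded to C7. C7 carries a methyl group and a double bond to C4, which bears one hydrogen. C4 is joined by a single bond to C8, which carries a second methyl group and a double bond to N3. N3 bears a pyridine ring, attached through the ring carbon opposite the ring nitrogen.

The step drawn here, read from left to right, is a 1,5-shift of an acyl group from oxygen to nitrogen.

What kind of molecule is the reactant? It is an enol ester at the oxygen end and an imine at the nitrogen end, linked through C4. The chain O2, C7, C4, C8, N3 counts five atoms, and C9 stands outside it, on O2. No atom carries a formal charge.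

Which bonds change? N3-C9 forms and O2-C9 breaks. In the same step, C8-C4 rises to a double bond and C7-O2 rises to a double bond, while N3-C8 drops to a single bond and C4-C7 drops to a single bond.

Which atoms keep what they bear? C9 keeps its methyl group and its carbonyl oxygen, C7 and C8 keep their methyl groups, and C4 keeps its hydrogen. None of the pyridine ring's atoms carries a label.

What is new in the product? It is a ketone at C7 and an amide at N3: O2 is now the carbonyl oxygen on C7, and N3 bears the acetyl group, the pyridine ring and C8.

Gas phase, electronic energies, barriers from the reactant at its lowest located minimum; the geometries come from B3LYP-D3(BJ)/def2-SVP. This step's barrier is 8.5 kcal/mol at B3LYP-D3(BJ)/def2-SVP and 9.7 kcal/mol at B3LYP-D3(BJ)/def2-TZVP: it moves by +1.2 kcal/mol. For that change the class's median is +1.7 kcal/mol over 64 steps computed alike; eight of ten lie between +0.7 kcal/mol and +2.5 kcal/mol; this step lies inside that span. What to allow for on a next step of this class computed alike: 1.0 kcal/mol around the barrier at B3LYP-D3(BJ)/def2-SVP with the class's median added, as in eight of ten or more of these steps. For this step too the sum came within the allowance: 10.2 kcal/mol, 0.5 kcal/mol from its barrier at B3LYP-D3(BJ)/def2-TZVP.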